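First sight of the structures: `Fc1ccc([C:5]([CH:6]=[CH2:1])=[CH2:3])cc1.N#C/[CH:4]=[CH:2]/Cl>>N#C[C@H:4]1[CH2:3][C:5](c2ccc(F)cc2)=[CH:6][CH2:1][C@@H:2]1Cl`. The forecaster reasoned that the cyano group would make the alkene electron-poor. It thought the aryl ring on C5 would make the diene mildly electron-rich.

The step drawn here, read from left to right, is a Diels-Alder reaction.

Partner A is `[CH2:1]=[CH:6][C:5](=[CH2:3])c1ccc(F)cc1`, which bears C1, C3, C5 and C6, and partner B is `N#C/[CH:4]=[CH:2]/Cl`, which bears C2 and C4. I read the drawing now and commit to it. C1 and C3 are the two methylene ends of partner A. C5 carries the aryl ring, and that ring carries the fluorine. C2 carries the chlorine. C4 carries the cyano group. C1-C2 forms and C3-C4 forms, so a ring of six atoms closes. C6-C5 rises to a double bond. C1-C6 drops to a single bond. C5-C3 drops to a single bond. C2-C4 drops to a single bond. That is all the drawing tells me.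

Back to the forecaster. It reasoned that donation from the diene into the alkene would control the step. It argued that the cyano group should polarize the alkene and leave C2 as the more electrophilic end. The forecaster expected attack of C1 on C2 to leave a partial positive charge on the allyl unit over C3, C5 and C6, with the aryl ring there to stabilize it, but was probably mistaken about the ring, which sits on the middle carbon, C5, while the charge falls on the ends of the unit. It reasoned that the partial negative charge on C4 would spread into the cyano group. On the forecaster's premises, both effects should push the same way, so C1-C2 should be the more advanced bond and C3-C4 should lag behind. It expected a definite length for each of the two forming bonds, with C1-C2 the shorter. It guessed a barrier from the cyano group on the alkene and the aryl ring on the diene. It reasoned that two fairly long forming bonds and a partly flattened diene would put the transition state roughly midway between reactants and product. It concluded that the transition state should be central.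

Now the calculation, one item at a time. I go to the saddle point and look at the bond closing between C1 and C2. The optimised structure has C1-C2 measuring 2.17 Å at the transition state. The forecast of 2.16 Å for C1-C2 proved 0.01 Å too short, which counts as a hit.

I turn to the other forming bond. The same structure has C3-C4 measuring 2.37 Å. The forecast of 2.42 Å for C3-C4 proved 0.05 Å too long, which counts as a hit. For scale, the finished ring carries C1-C2 measuring 1.53 Å at the product end of the path and C3-C4 measuring 1.55 Å.

How far have the bonds come? I need a measure for that. Charges are IAO charges and bond orders are Wiberg bond orders in the IAO basis, at B3LYP-D3(BJ)/def2-SVP. The saddle point has C1-C2 with a bond order of 0.39 at the transition state and C3-C4 with a bond order of 0.30. In partner A I read C1-C6 with a bond order of 1.50, C5-C3 with a bond order of 1.50 and C6-C5 with a bond order of 1.31. In partner B I read C2-C4 with a bond order of 1.43. Now the progress of the new bonds. C1-C2 stands at 39% of its change in bond order, and C3-C4 stands at 31% of its change in bond order. The two forming bonds have made 35% of their change in bond order on average. The blind forecast that the transition state would be central does not hold: this is an early transition state. Along the path the bonds change in one stage.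

What passes between the two molecules at that point? Partner A has given up 0.13 e of charge at the transition state, and partner B has taken up 0.13 e of charge at the transition state. Then the orbitals. The gap from the HOMO of partner B to the LUMO of partner A at B3LYP-D3(BJ)/def2-SVP, 6.5 eV, is larger than the gap from the HOMO of partner A to the LUMO of partner B at B3LYP-D3(BJ)/def2-SVP, 4.3 eV.

Energies come next, and I fix the convention before I use one. Unless the sentence names something else, read every energy as electronic energy at ωB97M-V/def2-TZVP on geometries from B3LYP-D3(BJ)/def2-SVP in the gas phase and every barrier as measured from the separated molecules. I take the overall balance of the step. The calculation arrives at a reaction energy that comes to -50.7 kcal/mol in electronic energy between the separate, relaxed molecules of the two sides at ωB97M-V/def2-TZVP//B3LYP-D3(BJ)/def2-SVP in the gas phase.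

What does it cost to bend the two molecules into shape? The electronic distortion energy of partner A at B3LYP-D3(BJ)/def2-SVP in the gas phase, 17.2 kcal/mol, is larger than that of partner B, 11.7 kcal/mol. Once bent, the pair has an electronic interaction energy of -17.8 kcal/mol between the two distorted partners at the transition state at B3LYP-D3(BJ)/def2-SVP in the gas phase. The 17.2 kcal/mol of electronic energy to distort partner A, the 11.7 kcal/mol of electronic energy to distort partner B and the electronic interaction energy of -17.8 kcal/mol between them add up to the barrier of 11.1 kcal/mol in electronic energy above the separated molecules at B3LYP-D3(BJ)/def2-SVP in the gas phase.

One number remains, the climb itself. The computed path has a barrier of 18.0 kcal/mol in electronic energy above the separated molecules at ωB97M-V/def2-TZVP//B3LYP-D3(BJ)/def2-SVP in the gas phase. The blind forecast of 21.0 kcal/mol for the barrier in electronic energy above the separated molecules at ωB97M-V/def2-TZVP//B3LYP-D3(BJ)/def2-SVP in the gas phase proved 3.0 kcal/mol too high.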